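On seeing the structures, the forecaster thought of a formyl shift. The reactant is `C=[C:9]=[N:8][C:5](C)(C)[CH:2]=O` and the product is `C=[C:9]([N:8]=[C:5](C)C)[CH:2]=O`. As drawn, C2 is the aldehyde carbon, C5 is the carbon that carries two methyl groups, N8 is the nitrogen, and C9 is the middle carbon of the cumulated unit. Between the two drawings C5-C2 breaks and C9-C2 forms. C5-N8 rises to a double bond, and C9-N8 drops to a single bond. The four reacting atoms C2, C5, N8 and C9 make up a four-membered ring at the transition state.

The forecaster pictured C2 bridging the two carbons in that ring. It reasoned that the carbonyl of the migrating group could take up electron density from the nitrogen lone pair. The forecaster judged the middle carbon of the cumulated unit to be electrophilic, so that it would invite the migrating carbon. The two methyl groups were expected to stabilise the carbon that becomes the imine carbon. These features should, in the forecaster's view, make the shift easier than that of a plain alkyl group. The forecaster thought that the small ring would nonetheless cost energy, and it reasoned toward its barrier from that balance. The forecaster reasoned that the bridging carbon should stand roughly as distant from one partner as from the other. It expected the new bond to be somewhat the longer of the two. The forecaster concluded that the transition state would be central.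

Now the geometry of the saddle point. The calculation gives 1.98 Å for C9-C2 and 2.03 Å for C5-C2 at the transition state. A word on the measures used next: the bond orders are of Wiberg's kind, in the IAO basis and the charges are IAO charges, at B3LYP-D3(BJ)/def2-SVP on the data set's geometries. At the saddle point the calculation gives a C9-C2 bond order of 0.42 at the transition state and a C5-C2 bond order of 0.42. The two bonds to nitrogen show a C5-N8 bond order of 1.24 and a C9-N8 bond order of 1.50. On how much each of the two bonds to C2 has changed: C9-C2 has made 40% of its change in bond order, and C5-C2 has made 56% of its change in bond order. For the pair as a whole, on average the two forming and breaking bonds stand at 48% of their change in bond order.

The next question is how high the saddle point stands. For what comes now, energies are given in electronic energy at B3LYP-D3/TZVP in the gas phase, unless something else is named, and a barrier is counted from the reactant as the data set optimised it on its own. The energies are the RGD1 data set's own, at B3LYP-D3/TZVP; the set assigned the saddle point to this reaction with a trained classifier and reports no path followed from it at a DFT level; bond orders and charges are ours, at B3LYP-D3(BJ)/def2-SVP on the data set's geometries. For the forward direction the calculation gives a barrier of 68.1 kcal/mol in electronic energy at B3LYP-D3/TZVP in the gas phase (above the reactant as the data set optimised it on its own). For the two sides it gives a reaction energy in electronic energy at B3LYP-D3/TZVP in the gas phase (between the molecules of the two sides, each as the data set optimised it on its own) that comes to -13.4 kcal/mol. The back reaction has, by the calculation, an 81.5 kcal/mol reverse barrier in electronic energy at B3LYP-D3/TZVP in the gas phase (above the product as the data set optimised it on its own).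

That leaves the verdicts, item by item. On the C9-C2 distance: the blind forecast of 2.15 Å for C9-C2 at the transition state came out 0.17 Å too long. On the C5-C2 distance: the forecast of 2.05 Å for C5-C2 came out 0.02 Å too long, which counts as a hit. On the place of the saddle point between the two sides: the blind forecast that the transition state would be central holds: the saddle point is central. On the height of the climb: the blind forecast of 34.0 kcal/mol for the barrier in electronic energy at B3LYP-D3/TZVP in the gas phase (above the reactant as the data set optimised it on its own) came out 34.1 kcal/mol too low.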